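Problem as set: for `[H]/N=[CH:2]/[CH:3](N)[CH2:7][OH:4]>>N[CH:3]=[CH2:7].[H]/N=[CH:2]\[OH:4]`, how high is the barrier above the reactant, and where does the saddle point sit between the two sides? Answer in the convention that comes next. The energies are electronic energies at B3LYP-D3/TZVP in the gas phase, each side as the set optimised it, each molecule on its own: the energies and the saddle point come from the RGD1 data set, which assigned the saddle point to this reaction with a trained classifier and reports no path followed from it at a DFT level. Ours are the bond orders (Wiberg, IAO basis) and the IAO charges, at B3LYP-D3(BJ)/def2-SVP on the set's geometries.

Solution, reading the structures. The reactant `[H]/N=[CH:2]/[CH:3](N)[CH2:7][OH:4]` has an imine carbon C2 bonded to C3. C3 bears an amino group and is bonded to the methylene carbon C7. C7 bears the hydroxyl oxygen O4. The products are `[CH2:7]=[CH:3]N` and `[H]/N=[CH:2]\[OH:4]`. Comparing the two sides, C3-C2 breaks, C7-O4 breaks, C2-O4 forms, and C3-C7 rises to a double bond. The reacting atoms C2, C3, C7 and O4 form a ring of four atoms at the transition state.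

How high should this be? The forecaster reasoned that four corners cannot all overlap well at once and that the ring angles would be compressed. It reasoned that the amino group on C3 could push electron density toward C7, and that the imine carbon could accept the arriving oxygen. The forecaster thought this polarisation would soften the cost only partly, since a carbon-carbon and a carbon-oxygen single bond would both have to be given up. For the geometry, the forecaster pictured O4 sitting evenly between C7 and C2, so it expected two equal carbon-oxygen distances.

Now the computed values. The climb comes out as a barrier above the reactant that comes to 73.2 kcal/mol. On the height: the blind forecast of 52.0 kcal/mol for the barrier lies 21.2 kcal/mol under the calculated value. The two sides differ by a 10.1 kcal/mol reaction energy. For the way back the calculation has a 63.1 kcal/mol reverse barrier above the separate products.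

Next the four-membered ring itself. The optimised saddle point shows lengths of 1.54 Å for C2-O4 and 1.81 Å for C3-C2 and 1.90 Å for C7-O4 at the transition state. The forecast of 1.95 Å for C2-O4 is 0.41 Å longer than the calculated value. For the bond from oxygen to the methylene carbon, the forecast of 1.95 Å for C7-O4 is 0.05 Å longer than the calculated value and counts as a hit.

How far has each bond come? In bond-order terms, C2-O4 stands at 69% of its change in bond order, and C3-C2 stands at 39% of its change in bond order. Beside these, C7-O4 stands at 55% of its change in bond order. As for position, on average the three forming and breaking bonds stand at 55% of their change in bond order, and the saddle point is central.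

In short: a barrier of 73.2 kcal/mol above the reactant at B3LYP-D3/TZVP; a central transition state.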